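Let us start with what you can read off the drawing, `[H]/N=[C:2](/O)[C:7](=C)/[C:9](O)=[N:5]/C`. C7 sits in the middle: it carries a double bond to a terminal methylene group and single bonds to C2 and to C9. C2 bears a hydroxyl group and is doubly bonded to an imino nitrogen that carries a hydrogen. C9 also bears a hydroxyl group and is doubly bonded to N5, which carries a methyl group. Now compare the product, `[H]/N=[C:2](/O)[N:5](C)[C:9](O)=[C:7]=C`. What has to happen? C2-N5 forms and C2-C7 breaks. C9-C7 rises to a double bond, and C9-N5 drops to a single bond. C7 then holds two double bonds in a row, and the four atoms C2, C7, C9 and N5 make up the ring of the transition state.

What would you expect from the structures alone? A forecaster reasoned that C2 is an acyl-type carbon whose π system could accept the lone pair of N5. It reasoned that the growing cumulated double bonds at C7 would loosen the bond from C2 to C7. The forecaster thought that a transfer of this kind would escape the symmetry problem of a plain carbon shift. It still expected a price for the four-membered arrangement and for building a cumulene, so the climb should be costly. The forecaster argued that the lone pair would have to reach C2 while the old bond loosens within one bridged geometry, so both bond changes should run together. It expected the saddle point to be central, and it expected neither an intermediate nor a shoulder on the way.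

Now walk along the path yourself. Two conventions come along: the level is B3LYP-D3(BJ)/def2-SVP in the gas phase and the energies are given in electronic energy, unless something else is named; a barrier is counted from the minimum at the reactant end of the path. Also, by bond order is meant the Wiberg bond order in the IAO basis.

Where do C2 and N5 stand at the start of the stretch, and what does C2 still have with C7? The calculation gives that at 1% of the stretch of the path in which the bonds change the electronic energy at B3LYP-D3(BJ)/def2-SVP in the gas phase is 25.3 kcal/mol above the minimum at the reactant end of the path, with C2-N5 at 2.20 Å (bond order 0.07), C2-C7 at 1.55 Å (0.93).

Next, go on toward the top and look at the same two contacts again. There, by the calculation, at 49% of that stretch the energy is 61.7 kcal/mol, with C2-N5 at 1.56 Å (bond order 0.73), C2-C7 at 1.93 Å (0.52).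

How high is the top itself? The calculation gives a barrier of 61.9 kcal/mol in electronic energy above the minimum at the reactant end of the path at B3LYP-D3(BJ)/def2-SVP in the gas phase. With the second functional on the same geometries it gives a barrier of 63.7 kcal/mol in electronic energy above the minimum at the reactant end of the path at ωB97M-V/def2-TZVP//B3LYP-D3(BJ)/def2-SVP in the gas phase. On the height: the blind forecast of 39.0 kcal/mol for the barrier in electronic energy above the minimum at the reactant end of the path at B3LYP-D3(BJ)/def2-SVP in the gas phase came out 22.9 kcal/mol too low.

Does anything interrupt the path between the two ends? On its shape: the blind forecast that the path would run in one stage holds: the path runs in one stage.

Where on the way does the saddle point sit? On its position: the forecast that the transition state would be central does not hold: judged by how far the bond changes have come, the transition state is late.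

And the sequence of the two bonds at C2? On that question, the forecast that the two bonds would change together along the path has the numbers leaning against it: they put the forming C2-N5 bond ahead of the breaking C2-C7 bond, though not by enough on every measure for a firm call.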